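`CC[B:7](CC)[CH2:8][C:2](C)=[O:4]`

I start with what is drawn. Boron B7 carries two ethyl groups and the methylene carbon C8. C8 is bonded to C2, which also bears a methyl group and the carbonyl oxygen O4. I write the step down: `CC[B:7](CC)[CH2:8][C:2](C)=[O:4]>>CC[B:7](CC)[O:4][C:2](C)=[CH2:8]`.

The step drawn here, read from left to right, is a 1,3-shift of boron from carbon to oxygen in an alpha-boryl ketone.

I read the changes off the two sides. B7-O4 forms and B7-C8 breaks. C2-O4 drops to a single bond. C8-C2 rises to a double bond.

Now the energy of the exchange, first as a forecaster saw it. The forecaster reasoned that the boron-oxygen bond should be much stronger than the boron-carbon bond, because oxygen lone pairs would donate into the empty p orbital of boron. Trading a carbon-oxygen double bond for a carbon-carbon double bond should cost something. The forecaster judged that the gain on boron would outweigh that cost. From the structures one would expect a clearly downhill step.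

Next, the climb. The forecaster pictured a cyclic shift of boron between the two ends. It reasoned that the empty orbital on boron should let the carbonyl oxygen coordinate early. It thought that the cyclic geometry would cost energy. It also argued that a strong carbon-boron bond would have to break partly while the oxygen bond was still weak. It expected those costs to set the height of the barrier.

Now I need a convention. The level is ωB97M-V/def2-TZVP//B3LYP-D3(BJ)/def2-SVP in the gas phase and the energies are given in electronic energy, unless something else is named; a barrier is counted from the reactant at its lowest located minimum. The calculation arrives at a barrier in electronic energy above the reactant at its lowest located minimum at ωB97M-V/def2-TZVP//B3LYP-D3(BJ)/def2-SVP in the gas phase that comes to 7.9 kcal/mol. The blind forecast of 22.0 kcal/mol for the barrier in electronic energy above the reactant at its lowest located minimum at ωB97M-V/def2-TZVP//B3LYP-D3(BJ)/def2-SVP in the gas phase was 14.1 kcal/mol too high.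

Where does the count start? The minimum at the reactant end of the path is a second starting point. From there I get a barrier in electronic energy above the minimum at the reactant end of the path at ωB97M-V/def2-TZVP//B3LYP-D3(BJ)/def2-SVP in the gas phase that comes to 6.8 kcal/mol.

I keep the geometries and change the method. The barrier in electronic energy above the reactant at its lowest located minimum in the gas phase, always with the saddle point and the minima on both sides as optimised at B3LYP-D3(BJ)/def2-SVP, comes to 10.0 kcal/mol at B3LYP-D3(BJ)/def2-SVP, 9.0 kcal/mol at M06-2X/6-311+G(d,p), 12.3 kcal/mol at ωB97X-D/6-311+G(d,p), 9.7 kcal/mol at ωB97X-D/def2-SVP and 7.9 kcal/mol at ωB97M-V/def2-TZVP. Now each shift, one at a time. Set against B3LYP-D3(BJ)/def2-SVP, M06-2X/6-311+G(d,p)//B3LYP-D3(BJ)/def2-SVP moves the barrier, counted from the reactant at its lowest located minimum, by 1.0 kcal/mol, which counts as about the same, both in electronic energy in the gas phase. I take the second shift. Set against B3LYP-D3(BJ)/def2-SVP, ωB97X-D/6-311+G(d,p)//B3LYP-D3(BJ)/def2-SVP raises the barrier, counted from the reactant at its lowest located minimum, by 2.3 kcal/mol, both in electronic energy in the gas phase. And the third. Set against B3LYP-D3(BJ)/def2-SVP, ωB97X-D/def2-SVP//B3LYP-D3(BJ)/def2-SVP moves the barrier, counted from the reactant at its lowest located minimum, by 0.3 kcal/mol, which counts as about the same, both in electronic energy in the gas phase.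

Last, the medium changes. Going from the gas phase to a conductor-like polarizable continuum model of acetonitrile at B3LYP-D3(BJ)/def2-SVP, in electronic energy, raises the barrier, counted from the reactant at its lowest located minimum, by 1.1 kcal/mol. I stay with that solvent and switch the model. Going from the gas phase to the SMD (solvation model based on density) continuum model of acetonitrile at B3LYP-D3(BJ)/def2-SVP, in electronic energy, moves the barrier, counted from the reactant at its lowest located minimum, by 0.8 kcal/mol, which counts as about the same. Then the other solvent. Going from the gas phase to a conductor-like polarizable continuum model of toluene at B3LYP-D3(BJ)/def2-SVP, in electronic energy, moves the barrier, counted from the reactant at its lowest located minimum, by 0.5 kcal/mol, which counts as about the same. And its second model. Going from the gas phase to the SMD (solvation model based on density) continuum model of toluene at B3LYP-D3(BJ)/def2-SVP, in electronic energy, moves the barrier, counted from the reactant at its lowest located minimum, by 0.4 kcal/mol, which counts as about the same.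

Now I go to where the step leads. The path ends with a reaction energy in electronic energy between the minima at the two ends of the path at ωB97M-V/def2-TZVP//B3LYP-D3(BJ)/def2-SVP in the gas phase that comes to -17.3 kcal/mol. I note a reaction energy in electronic energy between the minima at the two ends of the path at B3LYP-D3(BJ)/def2-SVP in the gas phase that comes to -18.6 kcal/mol. I also note a reaction energy in electronic energy between the separate, relaxed molecules of the two sides at ωB97M-V/def2-TZVP//B3LYP-D3(BJ)/def2-SVP in the gas phase that comes to -17.1 kcal/mol. The blind forecast of -17.0 kcal/mol for the reaction energy in electronic energy between the separate, relaxed molecules of the two sides at ωB97M-V/def2-TZVP//B3LYP-D3(BJ)/def2-SVP in the gas phase was 0.1 kcal/mol too high, which counts as a hit.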